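Here is the step as drawn: `COC(=O)[N-:7][N+:5](C)=[CH2:2].CO[CH:9]=[CH2:4]>>COC(=O)[N:7]1[N:5](C)[CH2:2][CH2:4][C@H:9]1OC`. What sits on the reacting atoms? Take N7 to begin with. It carries the formal negative charge, and besides N5 its one neighbour is a methoxycarbonyl group, so a carbonyl carbon stands right next to this reacting nitrogen. N5 carries the formal positive charge and a methyl group, and a double bond joins it to C2. And C2 itself? It is a methylene end, with two hydrogens and no other group. Now turn to the second molecule, methyl vinyl ether. C9 bears a methoxy group and one hydrogen. C4, at the other end of the double bond, is a methylene end with two hydrogens. As drawn, from left to right, this step is a 1,3-dipolar cycloaddition of an azomethine imine to an alkene.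

What happens to these atoms? You can read it off by matching the labels across the arrow. C2 meets C4, and the new bond C2-C4 forms. N7 meets C9, and the new bond N7-C9 forms. That gives you two bonds forming, and no bond breaks. C2-N5 drops to a single bond, and C4-C9 drops to a single bond. The bond between the two nitrogens stays in place.

How large is the ring in the product? Count around it and you find two nitrogens and three carbons, so the ring has five members. Where have the groups gone? Each one stays on the atom that carried it. The methoxycarbonyl group is still on N7, and the methyl group is still on N5. Neither nitrogen bears a formal charge in the product any more. C2 and C4 are now neighbouring methylene groups in the ring. C9 is bonded to N7, C4, the oxygen of the methoxy group and its hydrogen, and the product is drawn with a defined configuration at this carbon. The transition state of this step has the exo shape.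

Energies are electronic, at B3LYP-D3(BJ)/def2-SVP in the gas phase, counted from the complex of the two partners; how far a bond has come means the share made of its change in Wiberg bond order between the path's two ends. 3.0 kcal/mol is the barrier, -45.5 kcal/mol the reaction energy. The saddle point in numbers: C2-C4 2.24 Å (bond order 0.33) and N7-C9 2.50 Å (bond order 0.15). 22%: so far, on the mean, the two forming bonds have come at the saddle point; over 120 steps of the class, computed alike, the median is 31%, and the middle eight tenths run from 27% to 34%: this step lies under the lower end of that span. These steps split at their median reaction energy, -37.5 kcal/mol: the more downhill half has its saddle points at a median of 31%, the other half at 32%: within a point of each other: in this class the two halves do not part; this step is of the more downhill half. Three classes, computed alike and ordered by their median reaction energies, each with that median and, behind it, the median of how far the bonds have come at its saddle points: this step's own class, 120 steps: -37.5 kcal/mol, 31%; 415 steps of the kind a 1,3-dipolar cycloaddition of a nitrone to an alkene: -20.9 kcal/mol, 39%; 632 steps of the kind an electrocyclic ring opening of a cyclobutenone to a vinylketene: -1.5 kcal/mol, 59%. A next step of this step's class has 4 points to allow for around the class's median: eight of ten or more of its steps keep within that.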